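`CC(C)/[CH:9]=[S+:8]/[O-:7].c1coc([C:1]#[CH:6])n1>>CC(C)[C@@H:9]1[S:8][O:7][CH:6]=[C:1]1c1ncco1`

`CC(C)/[CH:9]=[S+:8]/[O-:7].C[C:1]#[CH:6]>>CC(C)[C@@H:9]1[S:8][O:7][CH:6]=[C:1]1C`

As drawn, from left to right, either reaction is a 1,3-dipolar cycloaddition of a sulfine (a thiocarbonyl oxide) to an alkyne.

The single change between the two structures lies on C1 of the alkyne: the oxazol-2-yl member has an oxazol-2-yl group there, the methyl member a methyl group. The oxazol-2-yl group is a five-membered ring of three carbons, one oxygen and one nitrogen, joined to C1 through the ring carbon that stands between oxygen and nitrogen. In both members the alkyne is terminal: C1 is triple-bonded to C6, and C6 bears a hydrogen. The partner is one molecule in both members, the sulfine, in which C9 carries an isopropyl group and a hydrogen and is double-bonded to S8. S8 has a formal positive charge and is bonded to O7, which has a formal negative charge. Two bonds form, C9-C1 and O7-C6. C9-S8 drops to a single bond, and C1-C6 drops to a double bond. The varied group sits directly on C1, a reacting atom and one end of the new bond C9-C1. Each product is a neutral five-membered ring running C9, S8, O7, C6, C1, with the isopropyl group on C9 and the varied group on C1.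

At 1.0 kcal/mol or less a gap counts as too close to call; the geometries come from B3LYP-D3(BJ)/def2-SVP for both kinds of energy, the harmonic frequencies from the same level; both members' barriers are counted from the separated molecules; the level and the medium stay the same throughout: B3LYP-D3(BJ)/def2-SVP, in the gas phase; 298.15 K and 1 atm, ideal gas, are the conditions of the free energies; two freely moving molecules have become one body at the saddle point, which trades translation and rotation for vibration, and the free energy counts this trade where the electronic energy does not. The barriers in electronic energy are 6.7 kcal/mol for the oxazol-2-yl member and 13.8 kcal/mol for the methyl member; the gap is 7.1 kcal/mol, and the lower barrier is the oxazol-2-yl member's. In free energy the barrier is 20.2 kcal/mol for the oxazol-2-yl member and 26.9 kcal/mol for the methyl member: the oxazol-2-yl member has the lower barrier, by 6.7 kcal/mol. Going from electronic energy to free energy, the barrier of the oxazol-2-yl member moves by +13.5 kcal/mol, that of the methyl member by +13.1 kcal/mol; the gap, the methyl member's barrier less the oxazol-2-yl member's, goes from +7.1 kcal/mol to +6.7 kcal/mol: a move of 0.4 kcal/mol. Among 562 counted pairs that 457 reactions of the class form, barriers move by 13.5 kcal/mol in the median, gaps by 0.4 kcal/mol, each taken without its sign; in eight of ten pairs the gap moves by 0.7 kcal/mol at most; counted over the 276 pairs whose gap is called in electronic energy: the same order in free energy in 221, the other order in none, too close to call in 55; this pair is one of those counted. If a further pair of this class is in question, the estimate of the gap in free energy is the gap in electronic energy, to within 0.7 kcal/mol in eight cases of ten; against a gap's 0.4 kcal/mol, a barrier's own median move is 13.5 kcal/mol: twice as much or more; these numbers leave aside how near the harmonic treatment comes to the truth. The gap of this pair moves by 0.4 kcal/mol, which lies within the 0.7 kcal/mol that covers eight cases of ten; the order of the two holds, with the oxazol-2-yl member the lower in electronic energy as in free energy.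

How often such an estimate holds was counted on some computed cases of the class; for further cases it may hold less often.

Oxidised sulfur needs a larger basis than def2-SVP. Outside that comparison, on the same geometries, the more reliable ωB97M-V/def2-TZVP gives electronic barriers of 18.2 kcal/mol for the oxazol-2-yl member and 24.5 kcal/mol for the methyl member.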